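How high is the barrier when a copper hydride meets an alkene on a substrate's side chain? Before any energy, we go to the board and draw what we have: `[CuH:1]<-1(<-[C]2N(c3c(cc(cc3C)C)C)CCN2c2c(cc(cc2C)C)C)<-[CH:4](CCN(C2NCCN=2)c2c(cccc2Br)Br)=[CH2:2]1>>[Cu:1](<-[C]1N(c2c(cc(cc2C)C)C)CCN1c1c(C)cc(C)cc1C)[CH2:2][CH2:4]CCN(c1c(Br)cccc1Br)C1=NCCN1`. As drawn, the step is an insertion of an alkene into a copper-hydrogen bond that leaves copper on the end carbon. Let us read the start carefully. Cu1 carries H1 directly, and it holds the alkene C4-C2 side-on. C2 is the end carbon, a bare methylene, while C4 carries the chain. That chain ends at a nitrogen bearing a dibromophenyl ring and a five-membered ring with two nitrogens of its own. At the start Cu1 holds a dimesityl imidazolidinylidene carbene. At the end of the step we find Cu1 on C2 and the former H1 on C4, with the carbene still on the metal. As drawn, C4-H1 forms, and Cu1-H1 and Cu1-C4 break. Now we write down what the board leaves open. Which carbon of the alkene takes H1? The direction of addition was fixed by the drawing and not chosen by the calculation, and the direction that puts Cu1 on C4 is not told here. Does H1 have another destination in the molecule? Whether the hydride would take another group of the molecule first was not examined. And which electronic state do we carry along the path? The complex was taken as a singlet throughout. Before we write a single figure, one note goes up. Both energies and geometries were taken from OrbMol v2, a neural network potential; it was trained to reproduce ωB97M-V/def2-TZVPD, and a small network, taught at that level on copper hydride insertions that leave copper on the inner carbon and on like steps at other metals, but on none that leave copper on the end carbon, corrected both geometries and energies. We take the shape point by point, starting with the hydrogen on the metal. Cu1-H1 is 1.58 Å in the first minimum and 1.63 Å at the saddle point. And the contact between the metal and C4? Cu1-C4 is 2.06 Å both in the first minimum and at the saddle point. We turn to the new partner of H1. C4-H1 is 1.57 Å at the transition state. The alkene carbons go on the board too: in the first minimum C4-C2 is 1.38 Å, at the transition state 1.44 Å. Bond lengths at the end are left out, as too few were checked. Zero-point energy is left out of the electronic energies, while a hydrogen moves in this step. The zero is the starting form, with gas-phase electronic energy. The step asks for a climb of 15.0 kcal/mol to the saddle point. A single initial conformer lies behind the barrier. The second minimum sits 15.5 kcal/mol below the first, which leaves 30.5 kcal/mol for the reverse step.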